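`C[C:6]1(C)[C:1](=O)[O:9][C@@H:8]1c1ccccc1Cl>>C[C:6](C)=[CH:8]c1ccccc1Cl.O=[C:1]=[O:9]`

`C[C:6]1(C)[C:1](=O)[O:9][C@@H:8]1c1ccncc1>>C[C:6](C)=[CH:8]c1ccncc1.O=[C:1]=[O:9]`

The pair shown is made of two reactions of a single class: from left to right as drawn, a loss of carbon dioxide from a beta-lactone ([2+2] cycloreversion to an alkene) each time.

A single change separates the two structures: C8 carries a 2-chlorophenyl group in the 2-chlorophenyl member and a 4-pyridyl group in the 4-pyridyl member. On the left-hand side of each reaction stands one molecule with a four-membered ring of C6, C1, O9 and C8, in which C1 is the carbonyl carbon and O9 the ring oxygen. On the right-hand side stand two molecules: an alkene and carbon dioxide. In both reactions the C6-C1 bond breaks and the C8-O9 bond breaks, so these two ring bonds are gone from the right-hand side. The C6-C8 bond rises to a double bond, that of the alkene, and the O9-C1 bond rises to a double bond in carbon dioxide. The changed group stands directly on C8, an atom whose bonds change: on a ring carbon at the left, on an alkene carbon at the right. In the 2-chlorophenyl group the chlorine sits on the ring carbon next to the one bonded to C8; in the 4-pyridyl group the ring nitrogen sits opposite that carbon.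

Neither kind of energy has structures of its own: structures and harmonic frequencies are those of B3LYP-D3(BJ)/def2-SVP; lower means further towards the negative; at 1.0 kcal/mol or less apart, two reaction energies are too close to call; either member's reaction energy is a difference between the separate, relaxed molecules of the two sides: right-hand side less left-hand side; what is compared throughout is the reaction energy at B3LYP-D3(BJ)/def2-SVP in the gas phase; in the free energies the temperature is 298.15 K and each molecule is an ideal gas at 1 atm; both reactions split one molecule into two; the entropy gained with the new free motion enters only the free energy, with a minus sign. The reaction energies in electronic energy are -8.0 kcal/mol (the 2-chlorophenyl member) and -10.9 kcal/mol (the 4-pyridyl member): the 4-pyridyl member is lower in reaction energy by 2.9 kcal/mol. For the reaction energy in free energy the calculation returns -22.3 kcal/mol for the 2-chlorophenyl member and -24.7 kcal/mol for the 4-pyridyl member: the 4-pyridyl member is lower in reaction energy by 2.4 kcal/mol. The difference, the 4-pyridyl member's reaction energy less the 2-chlorophenyl member's, is itself a reaction energy: that of a formal exchange, the 4-pyridyl member's reaction run forwards and the 2-chlorophenyl member's run backwards. On going from electronic energy to free energy the reaction energy of the 2-chlorophenyl member shifts by -14.3 kcal/mol, the one of the 4-pyridyl member by -13.8 kcal/mol; the difference was -2.9 kcal/mol and becomes -2.4 kcal/mol: a change of 0.5 kcal/mol. Within the class (196 counted pairs from 106 reactions), one reaction energy shifts by 13.7 kcal/mol and a pair's difference by 0.4 kcal/mol (median sizes); in eight pairs out of ten the difference changes by 0.7 kcal/mol at most; ranking is possible in electronic energy for 140 pairs: in free energy the ranking comes out the same in 133, opposite in none, too close to call in 7; that count includes this pair. In the case of one more pair from this class, no correction is applied: the difference in electronic energy is taken over in free energy, and eight times out of ten that misses by 0.7 kcal/mol or less; in 133 of the 140 ranked pairs the lower member stays the same; for a single reaction energy the median shift is 13.7 kcal/mol, two times the difference's 0.4 kcal/mol or more; the accuracy of the harmonic treatment is not what these counts test. This pair: a change of 0.5 kcal/mol in the difference, within the 0.7 kcal/mol that covers eight pairs in ten; the ranking is the same both times: the 4-pyridyl member lies lower in electronic energy and in free energy.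

How often such an estimate holds was counted on some computed cases of the class; for further cases it may hold less often.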